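I start from the drawing: `COC(=O)[C:3](C)=[N+:8]=[N-:7].FC(F)(F)[N:9]=[CH2:2]>>COC(=O)[C@@:3]1(C)[N:8]=[N:7][N:9](C(F)(F)F)[CH2:2]1`. C3 carries a methyl group and the ester group, and it is double-bonded to N8, which is double-bonded to N7. C2 is a methylene end, double-bonded to N9. N9 carries the trifluoromethyl group. Partner A is `COC(=O)[C:3](C)=[N+:8]=[N-:7]`, which bears C3, N7 and N8, and partner B is `[CH2:2]=[N:9]C(F)(F)F`, which bears C2 and N9.

The step drawn here, read from left to right, is a 1,3-dipolar cycloaddition of a diazo compound to an imine.

Now I list the changes. C3-C2 forms. N7-N9 forms. C3-N8 drops to a single bond. C2-N9 drops to a single bond. The drawn product holds a ring of five atoms: C3, N8, N7, N9 and C2.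

One convention comes next: the charges are IAO charges and the bond orders are of Wiberg's kind, in the IAO basis, at B3LYP-D3(BJ)/def2-SVP. I have four questions. Which partner gives electrons to the other? Which new bond has come further at the saddle point? Where does that point lie between the two ends? How high is the climb?

I take the electrons first. Which pairing of frontier orbitals has the narrower gap? The gap from the HOMO of partner B to the LUMO of partner A at B3LYP-D3(BJ)/def2-SVP, 6.6 eV, is larger than the gap from the HOMO of partner A to the LUMO of partner B at B3LYP-D3(BJ)/def2-SVP, 4.7 eV. Next I check the atoms that meet. C3 starts with -0.13 e on C3 at the reactant end of the path and reaches 0.00 e on C3 at the transition state. N9 starts with -0.29 e on N9 at the reactant end of the path and reaches -0.39 e on N9 at the transition state.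

On to the saddle point. The optimised structure has lengths of 1.98 Å for C3-C2 and 2.29 Å for N7-N9. Which bond has come further? The bond order of C3-C2 at the transition state, 0.50, is larger than that of N7-N9, 0.25. In terms of progress, C3-C2 has covered 50% of the way to its product bond order at the transition state, and N7-N9 has covered 23% of the way to its product bond order. The bonds inherited from the partners stand at a bond order of 1.11 for C3-N8, a bond order of 1.45 for C2-N9 and a bond order of 2.42 for N8-N7. Along the path C3-C2 changes before N7-N9. The path runs in one stage.

Now the position. The two forming bonds have made 36% of their change in bond order on average at the transition state, and this is an early transition state.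

That leaves the energy. Unless something else is named, an energy here is an electronic energy at ωB97M-V/def2-TZVP on geometries from B3LYP-D3(BJ)/def2-SVP in the gas phase and a barrier is counted from the complex of the two partners. The climb comes out in the calculation as a 16.5 kcal/mol barrier above the complex of the two partners, in electronic energy at ωB97M-V/def2-TZVP//B3LYP-D3(BJ)/def2-SVP in the gas phase. The computed step closes with a reaction energy of -18.2 kcal/mol between the minima at the two ends of the path, in electronic energy at ωB97M-V/def2-TZVP//B3LYP-D3(BJ)/def2-SVP in the gas phase.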